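Notes to self, starting with who sits where in `[CH:9]#[N+:8][CH2-:3].C/[N:4]=[CH:5]/CCC#N>>C[N:4]1[CH2:3][N:8]=[CH:9][C@@H:5]1CCC#N`. In the three-atom unit on the left, C9 carries one hydrogen, C3 carries two hydrogens, and N8 stands between them with the formal positive charge, while C3 has the formal negative one. Neither end has any carbon substituent. In the partner, N4 carries a methyl group, and C5 carries one hydrogen and a chain of two methylene units ending in a cyano group.

The step drawn here, read from left to right, is a 1,3-dipolar cycloaddition of a nitrile ylide to an imine.

C9-C5 forms and C3-N4 forms, while C5-N4 drops to a single bond and C9-N8 drops from a triple to a double bond. The product has a five-membered ring made of N4, C3, N8, C9 and C5, with the methyl group still on N4 and the cyano chain still on C5.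

The saddle point and the minima on both sides were optimised at B3LYP-D3(BJ)/def2-SVP, and every other level here is a single point on those geometries. How high is the barrier at the level that found the saddle point? How far does that number differ at each of the other levels? And what happens to the reaction energy from level to level? What follows is electronic energy at B3LYP-D3(BJ)/def2-SVP in the gas phase wherever nothing else is named, with each barrier counted from the separated molecules.

Shifts first, one functional after another, and within a functional one basis set after another. Beginning with the same functional as the geometry, set against B3LYP-D3(BJ)/def2-SVP, B3LYP-D3(BJ)/def2-TZVP//B3LYP-D3(BJ)/def2-SVP raises the barrier, counted from the separated molecules, by 1.1 kcal/mol, both in electronic energy in the gas phase. Turning to the second functional, set against B3LYP-D3(BJ)/def2-SVP, ωB97X-D/def2-SVP//B3LYP-D3(BJ)/def2-SVP raises the barrier, counted from the separated molecules, by 2.1 kcal/mol, both in electronic energy in the gas phase. With its other basis set, set against B3LYP-D3(BJ)/def2-SVP, ωB97X-D/6-311+G(d,p)//B3LYP-D3(BJ)/def2-SVP raises the barrier, counted from the separated molecules, by 1.7 kcal/mol, both in electronic energy in the gas phase. For the third functional, set against B3LYP-D3(BJ)/def2-SVP, ωB97M-V/def2-TZVP//B3LYP-D3(BJ)/def2-SVP raises the barrier, counted from the separated molecules, by 1.7 kcal/mol, both in electronic energy in the gas phase.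

Now the barriers themselves, in the same order of levels. The calculation starts with a 4.9 kcal/mol barrier in electronic energy above the separated molecules at B3LYP-D3(BJ)/def2-SVP in the gas phase. Next comes a 6.0 kcal/mol barrier in electronic energy above the separated molecules at B3LYP-D3(BJ)/def2-TZVP//B3LYP-D3(BJ)/def2-SVP in the gas phase. Then stands a 7.0 kcal/mol barrier in electronic energy above the separated molecules at ωB97X-D/def2-SVP//B3LYP-D3(BJ)/def2-SVP in the gas phase. The step then shows a 6.6 kcal/mol barrier in electronic energy above the separated molecules at ωB97X-D/6-311+G(d,p)//B3LYP-D3(BJ)/def2-SVP in the gas phase. Last in the row is a 6.6 kcal/mol barrier in electronic energy above the separated molecules at ωB97M-V/def2-TZVP//B3LYP-D3(BJ)/def2-SVP in the gas phase.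

The far end of the step gets the same treatment, level by level. Computed first is a -60.3 kcal/mol reaction energy in electronic energy between the separate, relaxed molecules of the two sides at B3LYP-D3(BJ)/def2-SVP in the gas phase. Next comes a -55.5 kcal/mol reaction energy in electronic energy between the separate, relaxed molecules of the two sides at B3LYP-D3(BJ)/def2-TZVP//B3LYP-D3(BJ)/def2-SVP in the gas phase. Then stands a -69.3 kcal/mol reaction energy in electronic energy between the separate, relaxed molecules of the two sides at ωB97X-D/def2-SVP//B3LYP-D3(BJ)/def2-SVP in the gas phase. The step then shows a -66.9 kcal/mol reaction energy in electronic energy between the separate, relaxed molecules of the two sides at ωB97X-D/6-311+G(d,p)//B3LYP-D3(BJ)/def2-SVP in the gas phase. Last in the row is a -65.9 kcal/mol reaction energy in electronic energy between the separate, relaxed molecules of the two sides at ωB97M-V/def2-TZVP//B3LYP-D3(BJ)/def2-SVP in the gas phase.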